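`Fc1c(F)c(F)c([C@H:6]2[CH:4]=[CH:3][O:2]2)c(F)c1F>>Fc1c(F)c(F)c(/[CH:6]=[CH:4]/[CH:3]=[O:2])c(F)c1F`

`C[Si](C)(C)[C@H:6]1[CH:4]=[CH:3][O:2]1>>C[Si](C)(C)/[CH:6]=[CH:4]/[CH:3]=[O:2]`

One class holds both reactions shown: taken from left to right as drawn, either one is a four-electron ring opening of a 2H-oxete.

The pentafluorophenyl member and the trimethylsilyl member share the same four-membered ring on the left-hand side, with one oxygen and three carbons in it, and the same kind of open chain with an aldehyde end on the right-hand side. Going around the ring on the left, O2 is bonded to C3, C3 is double-bonded to C4, C4 is bonded to C6, and C6 is bonded back to O2. C6 is the saturated ring carbon and a stereocentre, carrying one hydrogen and the varied group. On the right, the chain runs from C6 through C4 and C3 to O2, with C3 as the aldehyde carbon.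

In both reactions, O2-C6 breaks, which opens the ring. O2-C3 rises to a double bond, the carbonyl of the aldehyde. C4-C6 rises to a double bond, drawn trans, with the group on C6 and C3 on opposite sides of it. C3-C4 drops to a single bond. C6 is no longer a stereocentre.

The one change from member to member is the group on C6. The pentafluorophenyl member has a benzene ring with five fluorines there, and the trimethylsilyl member has a silicon with three methyl groups. In each member this group sits directly on an atom whose bonds change, on both sides of the reaction. On the left, C6 is the ring carbon bonded to O2. On the right, C6 is the outer end of the new double bond, with C4 between it and the aldehyde carbon C3.

For both members the reaction energy is taken between the reactant and the product, each at its lowest located minimum, right-hand side less left-hand side; only the medium changes; the reaction energies stay electronic and at B3LYP-D3(BJ)/def2-SVP; the same structures, those optimised in the gas phase, are used in both media; which member has the lower, that is the more negative, reaction energy is said only for differences above 1.0 kcal/mol.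

The pentafluorophenyl member has a reaction energy of -34.2 kcal/mol in the gas phase, the trimethylsilyl member one of -30.5 kcal/mol, so that the pentafluorophenyl member lies 3.7 kcal/mol lower.

The pentafluorophenyl member's reaction energy in a conductor-like polarizable continuum model of toluene amounts to -34.9 kcal/mol, the trimethylsilyl member's to -31.2 kcal/mol, so that the pentafluorophenyl member lies 3.7 kcal/mol lower.

Run the trimethylsilyl member's reaction forwards and the pentafluorophenyl member's backwards, on paper: the energy of that exchange is the trimethylsilyl member's reaction energy less the pentafluorophenyl member's.

The shifts from the gas phase to the conductor-like model of toluene are -0.7 kcal/mol (the pentafluorophenyl member) and -0.7 kcal/mol (the trimethylsilyl member): the difference stays at +3.7 kcal/mol, the same to the tenth.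

From 264 reactions of this class 368 pairs were formed and counted: one reaction energy shifts by 0.5 kcal/mol and a pair's difference by 0.3 kcal/mol (median sizes); in eight pairs out of ten the difference changes by 0.6 kcal/mol at most; for the 303 pairs that can be ranked in the gas phase, the ranking in the conductor-like model of toluene is the same in 295, reversed in none and too close to call in 8; this pair was itself counted.

On a further pair from this class, estimate the difference in the conductor-like model of toluene by the one in the gas phase; eight times out of ten the two lie within 0.6 kcal/mol; in 295 of the 303 ranked pairs the lower member stays the same; the 0.3 kcal/mol of a difference compares with 0.5 kcal/mol for a reaction energy on its own: larger, though not double; what is measured is the change of medium, not the error of the continuum model.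

The rule holds exactly here: the difference is the same to the tenth at both settings; the ranking is the same both times: the pentafluorophenyl member lies lower in the gas phase and in the conductor-like model of toluene.

How often such an estimate holds was counted on some computed cases of the class; for further cases it may hold less often.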